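`C[Si:7](C)(C)[N:2](c1ccc(Br)cc1)[CH:3]=[O:1]`

Three groups sit on the nitrogen N2 of `C[Si:7](C)(C)[N:2]([CH:3]=[O:1])c1ccc(Br)cc1`: a trimethylsilyl group, a para-bromophenyl ring and a formyl group. The silicon Si7 carries its three methyl groups and has N2 as its fourth neighbour. The formyl carbon C3 bears one hydrogen and is joined to N2 by a single bond and to the oxygen O1 by a double bond. O1 has no other neighbour. Read along the chain, the atoms run from Si7 through N2 and C3 to O1, so the silicon and the oxygen are separated by two atoms within one molecule.

The reaction as drawn is `C[Si:7](C)(C)[N:2](c1ccc(Br)cc1)[CH:3]=[O:1]>>C[Si:7](C)(C)[O:1]/[CH:3]=[N:2]/c1ccc(Br)cc1`. Left and right hold the same atoms, so this is an isomerisation, with the trimethylsilyl group as the part that changes its place. On the right the silicon stands on O1, the oxygen has two single bonds, one to silicon and one to C3, and N2 keeps the aryl ring and a double bond to C3. The hydrogen on C3 stays where it is, and the methyl groups and the bromophenyl ring keep their bonds. As drawn, the silyloxy group and the aryl ring stand on opposite sides of the double bond between C3 and N2. The drawings fix the two ends of the transfer and the bonds that differ between them; the sequence of those changes and the height of the pass lie outside what they can show. How high is the saddle point that joins the two ends?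

Each number in a solvent rests on single points at the gas-phase geometries, in electronic energy at B3LYP-D3(BJ)/def2-SVP, and is set against the gas phase; the barrier is counted from the minimum at the reactant end of the path; up to 0.5 kcal/mol counts as about the same. For this transfer of the silyl group, the calculation finds a barrier of 20.1 kcal/mol in the gas phase. Acetonitrile raises the barrier by 0.8 kcal/mol in the conductor-like model and raises it by 0.2 kcal/mol in SMD: the second counts as about the same as in the gas phase. Toluene raises the barrier by 0.4 kcal/mol in the conductor-like model and raises it by 0.1 kcal/mol in SMD: both count as about the same as in the gas phase. Acetonitrile and toluene leave the barrier about where the other does, 0.4 kcal/mol apart, both in the conductor-like model. The charges are IAO charges. The labelled atoms are the silicon Si7, the nitrogen N2, the formyl carbon C3 and the oxygen O1: Si7-O1 forms, Si7-N2 breaks, N2-C3 rises to a double bond and C3-O1 drops to a single bond. At the transition state the labelled atoms bear about as much charge, signs aside, as at the reactant end of the path. Of every 100 steps computed alike whose labelled atoms bear about as much charge, signs aside, at the transition state, acetonitrile in the conductor-like model lowers the barrier in 46, leaves it about the same in 36 and raises it in 18: this step is one of the 18 with the higher barrier; in SMD acetonitrile leaves this step's barrier about the same.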